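The hydrogen member: `Clc1cccc([C:9]([CH:8]=[C:4]=[O:6])=[O:2])c1.[CH2:10]=[O:5]>>Clc1cccc([C:9]2=[CH:8][C:4](=[O:6])[O:5][CH2:10][O:2]2)c1`. The trifluoromethyl member: `Clc1cccc([C:9]([CH:8]=[C:4]=[O:6])=[O:2])c1.FC(F)(F)[CH:10]=[O:5]>>FC(F)(F)[C@H:10]1[O:2][C:9](c2cccc(Cl)c2)=[CH:8][C:4](=[O:6])[O:5]1`.

The two reactions shown share their class: either one, taken from left to right as drawn, is a [4+2] cycloaddition of an alpha-oxoketene with a carbonyl compound to a 1,3-dioxin-4-one.

The single change between the two drawings is the group on C10: one of the two hydrogen atoms on C10 of the hydrogen member is a trifluoromethyl group in the trifluoromethyl member. On the left-hand side of each reaction stand two separate molecules. One is common to both members: an alpha-oxoketene in which C9 bears a meta-chlorophenyl ring, is doubly bonded to O2 and is joined to C8, which carries one hydrogen atom and is doubly bonded to C4; C4 is also doubly bonded to O6. The other is a carbonyl compound with a C10-O5 double bond: formaldehyde in the hydrogen member, trifluoroacetaldehyde in the trifluoromethyl member. On the right-hand side stands one molecule, with a six-membered ring of the atoms O2, C9, C8, C4, O5 and C10. Two bonds are new in it, O2-C10 and C4-O5, and they close this ring. No bond between two atoms is gone as drawn: C10-O5 drops to a single bond, O2-C9 drops to a single bond, C8-C4 drops to a single bond, and C9-C8 rises to a double bond. The trifluoromethyl group sits directly on C10, an atom whose bonds change, on each side: on the left-hand side on the carbonyl carbon bonded to O5, on the right-hand side on the ring carbon between O2 and O5.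

For both members the reaction energy is taken between the separate, relaxed molecules of the two sides, right-hand side less left-hand side; only the level changes; the reaction energies stay electronic and in the gas phase; structures are not part of the comparison: reactants and products are those optimised at B3LYP-D3(BJ)/def2-SVP for both levels; reaction energies are ranked with their signs, the more negative being the lower, and not ranked at 1.0 kcal/mol or less apart. At B3LYP/def2-SVP the reaction energy of the hydrogen member is -32.6 kcal/mol and that of the trifluoromethyl member -30.0 kcal/mol: a difference of 2.6 kcal/mol, and the hydrogen member lies lower. For the reaction energy at B3LYP-D3(BJ)/def2-SVP the calculation returns -36.6 kcal/mol for the hydrogen member and -36.0 kcal/mol for the trifluoromethyl member; neither is named as the lower, since 0.6 kcal/mol is too close to call. The difference, the trifluoromethyl member's reaction energy less the hydrogen member's, is what a formal exchange would cost or give: the trifluoromethyl member's reaction forwards together with the hydrogen member's backwards. The shifts from B3LYP/def2-SVP to B3LYP-D3(BJ)/def2-SVP are -4.0 kcal/mol (the hydrogen member) and -6.0 kcal/mol (the trifluoromethyl member); the difference between the two changes by 2.0 kcal/mol, from +2.6 kcal/mol to +0.6 kcal/mol. Within the class (824 counted pairs from 468 reactions), signs aside, the median is 5.6 kcal/mol for a reaction energy's shift and 0.5 kcal/mol for a difference's change, and 1.1 kcal/mol bounds the change in eight pairs out of ten; 568 pairs can be ranked at B3LYP/def2-SVP, and at B3LYP-D3(BJ)/def2-SVP the ranking is unchanged in 499, reversed in 1 and lost, as too close, in 68; that count includes this pair. If a further pair from the class is to be judged, the difference at B3LYP/def2-SVP is kept as the estimate at B3LYP-D3(BJ)/def2-SVP, with 1.1 kcal/mol either way covering eight cases out of ten; of the 568 ranked pairs the ranking survives in 499; one reaction energy alone shifts by 5.6 kcal/mol in the median, at least double the 0.5 kcal/mol of a difference; the counts compare one setting with the other and give no verdict on either level. In this pair the difference changes by 2.0 kcal/mol, outside the rule's 1.1 kcal/mol; the hydrogen member lies lower at B3LYP/def2-SVP, while at B3LYP-D3(BJ)/def2-SVP no lower member can be named.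

How often such an estimate holds was counted on some computed cases of the class; for further cases it may hold less often.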